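The forecaster saw the two structures, the bonds that change, the level of theory and the medium. It saw no number of the calculation: no energy, no distance, no bond order. The reaction before it was `C=CC[N:3]=[N+:1]=[N-:2].Clc1ccc([C:8]#[CH:6])cc1>>C=CC[n:3]1[n:1][n:2][cH:6][c:8]1-c1ccc(Cl)cc1`. As drawn, from left to right, this step is a 1,3-dipolar cycloaddition of an azide to an alkyne. Partner A is `C=CC[N:3]=[N+:1]=[N-:2]`, which bears N1, N2 and N3, and partner B is `[CH:6]#[C:8]c1ccc(Cl)cc1`, which bears C6 and C8.

The structures can be read as drawn. N3 carries the allyl group, N1 is the central nitrogen of the azide, and N2 is its terminal nitrogen. N1 bears the formal positive charge and N2 the formal negative one. C8 carries the chlorophenyl group, C6 carries the hydrogen, and C8-C6 is drawn as a triple bond. The bonds to form are N3-C8 and N2-C6. The product contains a ring of five atoms, with the allyl group and the chlorophenyl group on neighbouring ring atoms.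

The forecaster reasoned that a thermal reaction between an unactivated azide and a terminal aryl alkyne would be intrinsically slow. It argued that little push-pull polarization would exist between the partners. The chlorophenyl group was thought to help only modestly, and the allyl group was thought to stay a spectator. The forecaster inferred a figure for the barrier from these points.

For the two distances, the forecaster mistook N2 for the more nucleophilic end, which in an azide is the substituted nitrogen, here N3. It argued that C6 would be the less hindered carbon and the more electrophilic one. N2-C6 was expected to be the shorter forming bond, and N3-C8 was expected to stay longer through repulsion between the aryl ring and the allyl group. The forecaster judged that both bonds would be only partly formed at the transition state and that the distortion of both partners would be moderate. It concluded that the transition state would be central.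

The calculation begins with the geometry. The path runs in one stage, and its saddle point has a single imaginary frequency of 449i cm-1. Between N3 and C8 it has an N3-C8 distance of 2.23 Å at the transition state. The forecast of 2.38 Å for N3-C8 proved 0.15 Å too long, which counts as a hit. The second contact comes to an N2-C6 distance of 2.14 Å. The forecast of 2.22 Å for N2-C6 proved 0.08 Å too long, which counts as a hit. The path closes on an N3-C8 distance of 1.37 Å at the product end of the path and an N2-C6 distance of 1.36 Å. Of the stretching of the two forming bonds in the imaginary mode, N3-C8 makes up 37%, and of the stretching of the two forming bonds in the imaginary mode, N2-C6 makes up 63%.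

How far have the bonds come? Bond orders answer this, and the charges are IAO charges and the bond orders are of Wiberg's kind, in the IAO basis, at B3LYP-D3(BJ)/def2-SVP. The forming bonds stand at a bond order of 0.25 for N3-C8 at the transition state and a bond order of 0.32 for N2-C6. Inside the two partners the bonds come to a bond order of 1.47 for N3-N1, a bond order of 2.11 for N1-N2 and a bond order of 2.49 for C8-C6. N3-C8 has made 20% of its change in bond order, and N2-C6 has made 24% of its change in bond order. At the transition state, N2-C6 and N3-C8 are about equally far along. On average the two forming bonds stand at 22% of their change in bond order at the transition state. The blind forecast that the transition state would be central does not hold: the saddle point is early.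

The energies come next, and unless something else is named, an energy here is an electronic energy at ωB97M-V/def2-TZVP on geometries from B3LYP-D3(BJ)/def2-SVP in the gas phase and a barrier is counted from the separated molecules. Reaching the geometry of the saddle point costs each partner energy. The electronic distortion energy of partner A at B3LYP-D3(BJ)/def2-SVP in the gas phase, 20.0 kcal/mol, is larger than that of partner B, 8.3 kcal/mol. Against this cost stands an electronic interaction energy of -15.6 kcal/mol between the two distorted partners at the transition state at B3LYP-D3(BJ)/def2-SVP in the gas phase. The partners also carry their charges into that geometry, with a net charge of 0.01 e on partner A at the transition state and a net charge of -0.01 e on partner B at the transition state.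

The frontier orbitals of the separate molecules complete the account of the partners. One molecule has the HOMO of partner A at -7.0 eV at B3LYP-D3(BJ)/def2-SVP and the LUMO of partner A at -0.9 eV at B3LYP-D3(BJ)/def2-SVP. The other has the HOMO of partner B at -6.5 eV at B3LYP-D3(BJ)/def2-SVP and the LUMO of partner B at -1.3 eV at B3LYP-D3(BJ)/def2-SVP. The gap from the HOMO of partner A to the LUMO of partner B at B3LYP-D3(BJ)/def2-SVP, 5.7 eV, and the gap from the HOMO of partner B to the LUMO of partner A at B3LYP-D3(BJ)/def2-SVP, 5.6 eV, are about the same.

Across the whole step the calculation finds a reaction energy of -74.8 kcal/mol between the separate, relaxed molecules of the two sides, in electronic energy at ωB97M-V/def2-TZVP//B3LYP-D3(BJ)/def2-SVP in the gas phase. The height of the barrier remains. Keeping the structures of the saddle point and of the minima on both sides as B3LYP-D3(BJ)/def2-SVP gave them, the barrier in electronic energy above the separated molecules in the gas phase is 12.8 kcal/mol at B3LYP-D3(BJ)/def2-SVP, 18.4 kcal/mol at M06-2X/6-311+G(d,p), 12.6 kcal/mol at PBE0-D3(BJ)/def2-SVP, 16.1 kcal/mol at PBE0-D3(BJ)/def2-TZVP and 18.7 kcal/mol at ωB97M-V/def2-TZVP. The blind forecast of 25.5 kcal/mol for the barrier in electronic energy above the separated molecules at ωB97M-V/def2-TZVP//B3LYP-D3(BJ)/def2-SVP in the gas phase proved 6.8 kcal/mol too high.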